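Take the ring of atoms in which the bonds change, and read it off the reaction as drawn, `COC(=O)[CH:1]=[N+:5]=[N-:7].COC[C:2](C)=[S:4]>>COC[C@:2]1(C)[N:7]=[N:5][C@@H:1](C(=O)OC)[S:4]1`: at the saddle point it has five members, C1, N5, N7, C2 and S4. As drawn, from left to right, this step is a 1,3-dipolar cycloaddition of a diazo compound to a thiocarbonyl group. On the left stands the diazo compound `COC(=O)[CH:1]=[N+:5]=[N-:7]`. Its chain of three atoms runs C1, N5, N7, with the formal plus charge on N5 and the formal minus charge on N7. C1 carries one hydrogen and a methyl ester group, so the ester carbonyl carbon is bonded directly to the carbon that reacts. Beside it stands the thiocarbonyl compound `COC[C:2](C)=[S:4]`. Its reacting pair is C2 and S4, joined by a double bond as drawn. C2 carries a methyl group and a methoxymethyl group, so the ether oxygen stands two bonds away from the methylene carbon's neighbour C2 along that chain. S4 carries nothing else.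

Now the bookkeeping, the way I would do it when planning the reaction. Two bonds form. C1-S4 is a new bond between the diazo carbon and the sulfur. N7-C2 is a new bond between the end nitrogen and the thiocarbonyl carbon. Both belong to the same step as drawn. C1-N5 drops to a single bond, and S4-C2 drops to a single bond. The drawings give N5 and N7 a double bond on both sides of the arrow, and the formal charges are gone on the right. Nothing leaves: both nitrogens stay in the molecule. The product is `COC[C@:2]1(C)[N:7]=[N:5][C@@H:1](C(=O)OC)[S:4]1`, a five-membered ring in which S4 links C1 and C2 on one side and the N5, N7 pair links them on the other. C1 keeps its hydrogen and its ester group, and C2 keeps its methyl and methoxymethyl groups. Both ring carbons are stereocentres as drawn. The thing to note on the drawing is the direction of addition: the diazo carbon C1 goes to sulfur, and the end nitrogen N7 goes to the carbon C2.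

How far a bond has come means the share that it has made of its change in Wiberg bond order between the path's two ends; energies are electronic, at B3LYP-D3(BJ)/def2-SVP, in the gas phase, counted from the complex of the two partners. The barrier comes to 12.1 kcal/mol, the reaction energy to -15.8 kcal/mol. The saddle point has C1-S4 at 2.45 Å (bond order 0.33) and N7-C2 at 2.17 Å (bond order 0.34). 34%: so far, on the mean, the two forming bonds have come at the saddle point; over 49 steps of the class, computed alike, the median is 31%, and the middle eight tenths run from 27% to 37%: this step lies inside that span. Of these steps the half with a reaction energy of -23.1 kcal/mol or under has its saddle points at a median of 28%, the other half at 36%: in this class the bonds have come less far at the saddle points of the more downhill steps; this step is of the less downhill half. Its class beside two others computed alike, in the order of their median reaction energies; each gives that median and the median of how far the bonds have come at the saddle points: a 1,3-dipolar cycloaddition of a nitrile oxide to an alkyne, 129 steps: -76.2 kcal/mol, 18%; this step's class, 49 steps: -23.1 kcal/mol, 31%; a 1,3-silyl shift of an allylsilane, 146 steps: +4.1 kcal/mol, 51%. Eight of ten or more of the steps of this step's class keep within 6 points of its median; allow for as much on a next step of the class; less far the more downhill that next step is.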